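Start with what is drawn: in `[CH2:1]=[CH:5]COC/[CH:7]=[C:8](/[CH:6]=[CH2:3])c1ccncc1`, a pyridine ring sits on C8, and C8 is bonded to C6 and C7. C7 carries a methylene group, and from there an oxygen and a second methylene lead to C5, so a chain of three atoms ties C7 to C5. C1 and C3 are plain methylene ends. What happens to all this? The whole change reads `c1cc(/[C:8](=[CH:7]\COC[CH:5]=[CH2:1])[CH:6]=[CH2:3])ccn1>>c1cc([C:8]2=[CH:6][CH2:3][CH2:1][C@H:5]3COC[C@@H:7]32)ccn1`.

The step drawn here, read from left to right, is an intramolecular Diels-Alder reaction.

Two bonds form, C7-C5 and C3-C1. C8-C6 rises to a double bond, while C7-C8, C6-C3 and C5-C1 each drop to a single bond. The product holds a six-membered carbon ring fused to a five-membered ring containing the oxygen. At the saddle point studied here, the ring fusion is trans.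

What would you guess from the structures alone? The forecaster reasoned that the substituents would do little to help. It thought the orbital match would be poor, with no withdrawing group on the alkene and only a weakly polarizing pyridyl ring on the diene. The barrier should resemble that of a plain hydrocarbon case, lowered somewhat by the tether and raised by the need to fold so short a chain. The forecaster judged that the trans fusion would twist the diene slightly. As for the energy of the whole step, the forecaster reasoned that turning two pi bonds into two sigma bonds should be strongly exothermic. It expected the new C8-C6 double bond to stay conjugated with the pyridine, and it expected the cost of the trans-fused rings and their eclipsing to stand against that gain.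

So how high is the climb? Barriers are counted from the reactant at its lowest located minimum; unless something else is named they are given in electronic energy, in the gas phase, at ωB97M-V/def2-TZVP//B3LYP-D3(BJ)/def2-SVP. The calculation gives a barrier of 25.7 kcal/mol in electronic energy above the reactant at its lowest located minimum at ωB97M-V/def2-TZVP//B3LYP-D3(BJ)/def2-SVP in the gas phase. The blind forecast of 28.0 kcal/mol for the barrier in electronic energy above the reactant at its lowest located minimum at ωB97M-V/def2-TZVP//B3LYP-D3(BJ)/def2-SVP in the gas phase lies 2.3 kcal/mol over the calculated value.

Now you can change the kind of energy. With zero-point energy you reach a barrier of 26.3 kcal/mol in electronic energy with zero-point energy above the reactant at its lowest located minimum at ωB97M-V/def2-TZVP//B3LYP-D3(BJ)/def2-SVP in the gas phase. Enthalpy comes to a barrier of 25.0 kcal/mol in enthalpy above the reactant at its lowest located minimum at ωB97M-V/def2-TZVP//B3LYP-D3(BJ)/def2-SVP in the gas phase. Harmonic free energy brings a barrier of 28.8 kcal/mol in free energy (harmonic, 1 atm) above the reactant at its lowest located minimum at ωB97M-V/def2-TZVP//B3LYP-D3(BJ)/def2-SVP in the gas phase. Treating the low modes after Grimme yields a barrier of 27.9 kcal/mol in free energy (low modes after Grimme, 1 atm) above the reactant at its lowest located minimum at ωB97M-V/def2-TZVP//B3LYP-D3(BJ)/def2-SVP in the gas phase. The standard state of a free energy for a dissolved species is the fixed reference concentration at which that species is counted. On the molar standard state you read a barrier of 28.8 kcal/mol in free energy (harmonic, 1 M) above the reactant at its lowest located minimum at ωB97M-V/def2-TZVP//B3LYP-D3(BJ)/def2-SVP in the gas phase, and with the Grimme treatment a barrier of 27.9 kcal/mol in free energy (low modes after Grimme, 1 M) above the reactant at its lowest located minimum at ωB97M-V/def2-TZVP//B3LYP-D3(BJ)/def2-SVP in the gas phase.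

What if you keep the geometries and change the level? The barrier in electronic energy above the reactant at its lowest located minimum in the gas phase, always with the saddle point and the minima on both sides as optimised at B3LYP-D3(BJ)/def2-SVP, comes to 21.1 kcal/mol at B3LYP-D3(BJ)/def2-SVP, 22.9 kcal/mol at M06-2X/6-31G(d), 19.3 kcal/mol at PBE0-D3(BJ)/def2-TZVP, 26.2 kcal/mol at ωB97X-D/6-311+G(d,p) and 25.7 kcal/mol at ωB97M-V/def2-TZVP. Against the geometry's own level, in electronic energy in the gas phase, the change from B3LYP-D3(BJ)/def2-SVP to M06-2X/6-31G(d)//B3LYP-D3(BJ)/def2-SVP raises the barrier, counted from the reactant at its lowest located minimum, by 1.8 kcal/mol. On the same footing, in electronic energy in the gas phase, the change from B3LYP-D3(BJ)/def2-SVP to PBE0-D3(BJ)/def2-TZVP//B3LYP-D3(BJ)/def2-SVP lowers the barrier, counted from the reactant at its lowest located minimum, by 1.8 kcal/mol. The last comparison is this one: in electronic energy in the gas phase, the change from B3LYP-D3(BJ)/def2-SVP to ωB97X-D/6-311+G(d,p)//B3LYP-D3(BJ)/def2-SVP raises the barrier, counted from the reactant at its lowest located minimum, by 5.2 kcal/mol.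

Where does the step lead? The path shows a -39.9 kcal/mol reaction energy in electronic energy between the minima at the two ends of the path at ωB97M-V/def2-TZVP//B3LYP-D3(BJ)/def2-SVP in the gas phase. The geometry's level has a -38.1 kcal/mol reaction energy in electronic energy between the minima at the two ends of the path at B3LYP-D3(BJ)/def2-SVP in the gas phase. The step has a -38.7 kcal/mol reaction energy in electronic energy between the separate, relaxed molecules of the two sides at ωB97M-V/def2-TZVP//B3LYP-D3(BJ)/def2-SVP in the gas phase. The blind forecast of -32.0 kcal/mol for the reaction energy in electronic energy between the separate, relaxed molecules of the two sides at ωB97M-V/def2-TZVP//B3LYP-D3(BJ)/def2-SVP in the gas phase lies 6.7 kcal/mol over the calculated value.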